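The bonds to be made and broken are read between the labelled atoms of the reaction as drawn: `C[c:5]1[n:1][n:2][n:9](-c2cccc(-c3ccccc3F)c2)[n:8]1>>C[C:5]#[N+:8][N-:9]c1cccc(-c2ccccc2F)c1.[N:1]#[N:2]`. As drawn, from left to right, this step is a loss of dinitrogen from a 2,5-disubstituted tetrazole to a nitrile imine. Two bonds break, C5-N1 and N9-N2, and both lie in the ring of the reactant. No bond forms between atoms that were apart in the reactant. The tetrazole ring has five atoms, one carbon and four nitrogens. Going round the ring from the carbon, the atoms are C5, N1, N2, N9 and N8, and N8 is bonded back to C5. C5 bears a methyl group. N9 bears an aryl group, while N1, N2 and N8 carry no substituent. The aryl group is a phenyl ring joined to N9 through one of its carbons. Meta to that carbon it carries a second phenyl ring, and this second ring has a fluorine atom on the carbon ortho to the bond between the two rings. As drawn, neither the methyl group nor the aryl group has a bond on the list of changes. Cutting C5-N1 and N9-N2 opens the ring at two places and separates it into two fragments. N1 and N2 leave as dinitrogen, in which N2-N1 is a triple bond. The other fragment holds C5, N8 and N9 as an open chain and retains both substituents. What is new in it is the triple bond C5-N8, a formal positive charge on N8 and a formal negative charge on N9. One reactant thus gives two product molecules. Electronic energies in the gas phase, barriers from the minimum at the reactant end of the path; both levels on geometries from B3LYP-D3(BJ)/def2-SVP. From B3LYP-D3(BJ)/def2-SVP to B3LYP-D3(BJ)/def2-TZVP this step's barrier goes from 39.4 kcal/mol to 36.0 kcal/mol: by -3.4 kcal/mol. Among the 40 steps of its class computed alike the median move is -3.4 kcal/mol; between -3.6 kcal/mol and -3.3 kcal/mol lie eight of ten: this step lies inside that span. Add the class's median to a barrier at B3LYP-D3(BJ)/def2-SVP: in eight of ten or more of these steps the sum lay within 0.2 kcal/mol of the barrier at B3LYP-D3(BJ)/def2-TZVP; on a next step of the class allow for as much. On this step itself 39.4 kcal/mol with the median added gives 36.0 kcal/mol, 0.0 kcal/mol from the 36.0 kcal/mol at B3LYP-D3(BJ)/def2-TZVP: within that allowance.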